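`Fc1c(F)c(F)c(/[CH:4]=[CH:8]/[CH2:2][SiH3:7])c(F)c1F`

As drawn, the reactant carries a pentafluorophenyl ring on C4 and a silyl group, Si7 with its three hydrogens, on C2, and C8 stands between these two carbons: `Fc1c(F)c(F)c(/[CH:4]=[CH:8]/[CH2:2][SiH3:7])c(F)c1F>>Fc1c(F)c(F)c([C@H:4]([CH:8]=[CH2:2])[SiH3:7])c(F)c1F`. The step drawn here, read from left to right, is a 1,3-silyl shift of an allylsilane.

On the left stands a chain of three carbons, C4, C8 and C2. C4 and C8 share the double bond, which is drawn trans, with the ring and C2 on opposite sides of it. C4 and C8 each hold one hydrogen, and C2 is a methylene group bearing Si7. The ring has six members and bears fluorine at all five of its free positions, including both positions flanking the carbon that links it to the chain.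

On the right stands an isomer built from the same atoms. The new bond is Si7-C4, and the bond that is gone is Si7-C2: Si7 passes from C2 to C4. C8-C4 drops to a single bond and C2-C8 rises to a double bond, which leaves C2 as a methylene end and makes C8 and C2 a vinyl group on C4. C4 in the product holds four different groups: hydrogen, the ring, the silyl group and the vinyl group. The product is drawn with one defined configuration at this carbon, and the reactant as drawn has no stereocentre.

The geometries come from B3LYP-D3(BJ)/def2-SVP and stay the same at both levels; the comparison is of electronic energies in the gas phase; each reaction energy is taken between the reactant and the product, each at its lowest located minimum. At B3LYP/def2-SVP this step's reaction energy is 8.0 kcal/mol; at B3LYP-D3(BJ)/def2-SVP it is 5.8 kcal/mol; that is a shift of -2.2 kcal/mol. In this class, with 227 steps counted, the shift has its median at -2.0 kcal/mol; -2.8 kcal/mol to -0.7 kcal/mol holds eight of ten; this step, one of those counted, lies inside that span. On a further step of the class, the class's rule gives its reaction energy at B3LYP-D3(BJ)/def2-SVP as the one at B3LYP/def2-SVP less 2.0 kcal/mol, allowing 1.3 kcal/mol, as far as that span reaches from the median; the margin tells how well the one level can stand in for the other in this class, not how accurate either is. Applied to this step, the rule turns 8.0 kcal/mol into 6.0 kcal/mol (less 2.0 kcal/mol); at B3LYP-D3(BJ)/def2-SVP the calculation gives 5.8 kcal/mol, 0.2 kcal/mol away, inside the margin.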